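`[H]/N=[CH:5]\[CH:7](C)[C:2](=[O:1])/[N:3]=[N:8]\[H]`

Student: How high is the barrier for this loss of dinitrogen, and how does the number depend on the level at which it is evaluated?

Tutor: Start with the bonds. O1-H8 forms and C2-C5 forms; N8-H8 breaks, C2-N3 breaks and C7-C5 breaks. Now look at where these atoms sit in the starting molecule, `[H]/N=[CH:5]\[CH:7](C)[C:2](=[O:1])/[N:3]=[N:8]\[H]`. C2 is the carbonyl carbon. It carries O1, the nitrogen N3, and the carbon C7. N3 is doubly bonded to N8, and N8 holds H8. C7 bears a methyl group and the imine carbon C5.

Follow each fragment into the products, `[H]/N=[CH:5]\[C:2]([OH:1])=[CH:7]/C` and `[N:8]#[N:3]`. H8 leaves N8 and ends on O1, so the carbonyl oxygen becomes a hydroxyl oxygen, and C2-O1 drops to a single bond. With N8-H8 and C2-N3 gone, N3 and N8 are held by nothing but each other, and N3-N8 rises to a triple bond as the two atoms depart. The imine group moves over from C7 to C2: C5 gives up its place on C7 and takes the place that N3 has vacated. C7-C2 rises to a double bond, and what remains is an enol with the imine carbon on C2.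

That is a hydrogen shift, a carbon shift and the departure of a small molecule in one step. What does such a step cost? How do the numbers differ when the energy is taken at other levels on the same structures?

A word on conventions comes next: energies are given in electronic energy at B3LYP-D3(BJ)/def2-SVP in the gas phase, unless something else is named, and a barrier is counted from the minimum at the reactant end of the path. The saddle point and the two minima were optimised at B3LYP-D3(BJ)/def2-SVP; every other level is a single point on those structures.

For the climb from the reactant minimum to the saddle point, on the geometries optimised at B3LYP-D3(BJ)/def2-SVP, the saddle point's and those of the minima on both sides, the barrier in electronic energy above the minimum at the reactant end of the path in the gas phase comes to 55.3 kcal/mol at B3LYP-D3(BJ)/def2-SVP, 56.0 kcal/mol at B3LYP/def2-SVP, 60.9 kcal/mol at M06-2X/def2-TZVP and 62.9 kcal/mol at ωB97M-V/def2-TZVP.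

The reaction energy of the step is a separate question. At the level of the geometries the calculation finds a reaction energy in electronic energy between the minima at the two ends of the path at B3LYP-D3(BJ)/def2-SVP in the gas phase that comes to -40.9 kcal/mol. The second level has a reaction energy in electronic energy between the minima at the two ends of the path at B3LYP/def2-SVP//B3LYP-D3(BJ)/def2-SVP in the gas phase that comes to -42.4 kcal/mol. The third level yields a reaction energy in electronic energy between the minima at the two ends of the path at M06-2X/def2-TZVP//B3LYP-D3(BJ)/def2-SVP in the gas phase that comes to -47.0 kcal/mol. The fourth returns a reaction energy in electronic energy between the minima at the two ends of the path at ωB97M-V/def2-TZVP//B3LYP-D3(BJ)/def2-SVP in the gas phase that comes to -43.9 kcal/mol.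

Now set each barrier against that of the geometry's own level, in the same order. Going from B3LYP-D3(BJ)/def2-SVP to B3LYP/def2-SVP//B3LYP-D3(BJ)/def2-SVP, in electronic energy in the gas phase, moves the barrier, counted from the minimum at the reactant end of the path, by 0.8 kcal/mol, which counts as about the same. Going from B3LYP-D3(BJ)/def2-SVP to M06-2X/def2-TZVP//B3LYP-D3(BJ)/def2-SVP, in electronic energy in the gas phase, raises the barrier, counted from the minimum at the reactant end of the path, by 5.7 kcal/mol. Going from B3LYP-D3(BJ)/def2-SVP to ωB97M-V/def2-TZVP//B3LYP-D3(BJ)/def2-SVP, in electronic energy in the gas phase, raises the barrier, counted from the minimum at the reactant end of the path, by 7.6 kcal/mol.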